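The forecaster thought first of what these two drawn molecules should do on meeting.

The step as drawn is `C[C:4]1=[CH:9][CH:5]=[CH:3]C1.C[C:7]#[C:2]C#N>>C[C@@:4]12C[C@@H:3]([CH:5]=[CH:9]1)[C:7](C)=[C:2]2C#N`. As drawn, from left to right, this step is a Diels-Alder reaction with an alkyne as the dienophile. Partner A is `C[C:4]1=[CH:9][CH:5]=[CH:3]C1`, which bears C3, C4, C5 and C9, and partner B is `C[C:7]#[C:2]C#N`, which bears C2 and C7.

Partner A is a five-membered ring with a methyl group on C4, and its two double bonds are C4-C9 and C5-C3. Partner B carries a cyano group on C2 and a methyl group on C7, with the triple bond C2-C7 between them. C4-C2 and C3-C7 are the two bonds that form. C9-C5 rises to a double bond, C4-C9 and C5-C3 drop to single bonds, and the triple bond C2-C7 becomes a double bond.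

Which of the two new bonds should be shorter at the saddle point? The forecaster reasoned that the cyano group on C2 should draw density from the alkyne and make C7 the carbon most eager to accept electrons. It expected the methyl group on C4 to push density into the diene, with the effect felt most at C3. The forecaster concluded that C3 should reach for C7 first. It expected C4-C2 to trail, because the charge flow should favour the other end and the methyl group on C4 would have to swing out of the way. The forecaster pictured a clearly uneven pair of lengths, with C3-C7 the shorter and C4-C2 the longer.

How high should the climb be? The forecaster reasoned that a ring diene locked in its reactive arrangement should react readily. It expected the cyano group to activate the alkyne and the methyl group on C7 to blunt that activation. The forecaster argued that an alkyne should be a somewhat more reluctant partner than an alkene. The forecaster concluded that these effects should balance into one figure for the barrier.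

Where on the path should the transition state lie? The forecaster expected it in the middle, with the forming bonds still long and the diene only partly bent.

What kind of path does the calculation describe? The path has a single stage, and the saddle point carries a single imaginary frequency of 424i cm-1.

And the lengths of the forming bonds? The optimised structure has C3-C7 at 1.95 Å at the transition state. The forecast of 2.12 Å for C3-C7 proved 0.17 Å too long. The same structure holds C4-C2 at 2.77 Å. The forecast of 2.38 Å for C4-C2 proved 0.39 Å too short. For scale, the calculation sets beside these C3-C7 at 1.54 Å at the product end of the path and C4-C2 at 1.56 Å.

How far have the bonds come at the saddle point? By bond order is meant the Wiberg bond order in the IAO basis, by charge the IAO charge, at B3LYP-D3(BJ)/def2-SVP. The two new bonds appear as C3-C7 with a bond order of 0.48 at the transition state and C4-C2 with a bond order of 0.15. The bonds of the diene ring show C9-C5 with a bond order of 1.37, C4-C9 with a bond order of 1.51 and C5-C3 with a bond order of 1.36. The alkyne keeps C2-C7 with a bond order of 2.20. C3-C7 has made 49% of its change in bond order, and C4-C2 has made 16% of its change in bond order. On average the two forming bonds stand at 33% of their change in bond order. The blind forecast that the transition state would be central does not hold: the transition state is early.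

Which bond moves the reaction over the saddle point? Along the path C3-C7 changes before C4-C2. The motion of the imaginary mode tells the same thing in its own terms: C3-C7 makes up 94% of the stretching of the two forming bonds in the imaginary mode, and C4-C2 makes up 6% of the stretching of the two forming bonds in the imaginary mode.

Does charge pass between the two molecules on the way up? Partner A has given up 0.21 e of charge at the transition state, and partner B has taken up 0.21 e of charge at the transition state. Which pair of orbitals stands closest? The separate molecules have the HOMO of partner A at -5.7 eV at B3LYP-D3(BJ)/def2-SVP and the LUMO of partner B at -1.2 eV at B3LYP-D3(BJ)/def2-SVP. The gap from the HOMO of partner A to the LUMO of partner B at B3LYP-D3(BJ)/def2-SVP, 4.5 eV, is smaller than the gap from the HOMO of partner B to the LUMO of partner A at B3LYP-D3(BJ)/def2-SVP, 7.5 eV.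

What remains is the energy of the step. The level is ωB97M-V/def2-TZVP//B3LYP-D3(BJ)/def2-SVP in the gas phase, the energies are given in enthalpy and a barrier is counted from the separated molecules, unless something else is named.

What does it cost to bring each molecule into its saddle-point shape? The electronic distortion energy of partner A at B3LYP-D3(BJ)/def2-SVP in the gas phase, 13.5 kcal/mol, and that of partner B, 13.9 kcal/mol, are about the same. Against that stands an electronic interaction energy of -16.2 kcal/mol between the two distorted partners at the transition state at B3LYP-D3(BJ)/def2-SVP in the gas phase.

How do the two ends of the step compare? Between them lies a -35.2 kcal/mol reaction energy at ωB97M-V/def2-TZVP//B3LYP-D3(BJ)/def2-SVP in the gas phase, in enthalpy, between the separate, relaxed molecules of the two sides.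

How high, then, is the climb? A first figure is a barrier of 11.3 kcal/mol at B3LYP-D3(BJ)/def2-SVP in the gas phase, in electronic energy, above the separated molecules. Next comes a barrier of 19.9 kcal/mol at ωB97M-V/def2-TZVP//B3LYP-D3(BJ)/def2-SVP in the gas phase, in enthalpy, above the separated molecules. The blind forecast of 19.0 kcal/mol for the barrier in enthalpy above the separated molecules at ωB97M-V/def2-TZVP//B3LYP-D3(BJ)/def2-SVP in the gas phase proved 0.9 kcal/mol too low, which counts as a hit.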